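The propyl member starts from `CCC[N-:4]/[N+:8](C)=[N:3]/C`, a chain of three nitrogens with a propyl group on N4 and a methyl group on each of N8 and N3. N8 bears the formal positive charge and N4 the formal negative charge. The trifluoroacetyl member starts from `C/[N:3]=[N+:8](\C)[N-:4]C(=O)C(F)(F)F`, the same chain with a trifluoroacetyl group on N4. Both add to acetylene, `C#C`, as drawn in `CCC[N-:4]/[N+:8](C)=[N:3]/C.[CH:5]#[CH:7]>>CCC[N:4]1[N:8](C)[N:3](C)[CH:5]=[CH:7]1` and in `C/[N:3]=[N+:8](\C)[N-:4]C(=O)C(F)(F)F.[CH:5]#[CH:7]>>C[N:3]1[N:8](C)[N:4](C(=O)C(F)(F)F)[CH:7]=[CH:5]1`. The group that varies thus sits directly on a reacting atom. The bonds N3-C5 and N4-C7 form, N3-N8 drops to a single bond, and C5-C7 drops from a triple to a double bond. Each product holds a five-membered ring of three nitrogens and two carbons.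

From the structures, the forecaster reasoned that a propyl group would leave the negative charge localized on N4 and would keep that end strongly nucleophilic toward acetylene. A trifluoroacetyl group should pull that charge into the carbonyl and should stabilize the separated dipole. Its filled orbital would then lie lower, which would widen the gap to the empty orbital of acetylene. The forecaster concluded that the propyl member would have the lower barrier, and it guessed a figure for the gap between the two.

What follows is electronic energy at ωB97M-V/def2-TZVP on geometries from B3LYP-D3(BJ)/def2-SVP in the gas phase wherever nothing else is named, with each barrier counted from the separated molecules. The blind forecast that the propyl member would have the lower barrier does not hold: the barrier in electronic energy above the separated molecules at ωB97M-V/def2-TZVP//B3LYP-D3(BJ)/def2-SVP in the gas phase for the trifluoroacetyl member, 12.3 kcal/mol, is lower than that for the propyl member, 18.3 kcal/mol. As for the size of the gap, the blind forecast of 3.0 kcal/mol for the gap by which the propyl member would lie below the other, both barriers taken in electronic energy above the separated molecules at ωB97M-V/def2-TZVP//B3LYP-D3(BJ)/def2-SVP in the gas phase, came out 9.0 kcal/mol too large. Set side by side, the barrier in electronic energy above the separated molecules at ωB97M-V/def2-TZVP//B3LYP-D3(BJ)/def2-SVP in the gas phase of the propyl member lies 6.0 kcal/mol above that of the trifluoroacetyl member.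

The transition states come next, bond by bond. The bond orders are of Wiberg's kind, in the IAO basis, at B3LYP-D3(BJ)/def2-SVP. N4 bears the group that varies, and the forming bond at that atom is N4-C7. The other forming bond is N3-C5, at the far end of the chain. N3-C5 and N4-C7 are about equally far along at the transition state of the propyl member. At the transition state of the trifluoroacetyl member, N3-C5 and N4-C7 are about equally far along. Across the pair, the two members are about the same in the mean share of their change in bond order that the two forming bonds have made, the share of its change in bond order that N3-C5 has made, the share of its change in bond order that N4-C7 has made and the synchronicity, all at the transition state. Along the path, the transition state is early in both members.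

The step ends at the ring. Here, the reaction energy in electronic energy between the separate, relaxed molecules of the two sides at ωB97M-V/def2-TZVP//B3LYP-D3(BJ)/def2-SVP in the gas phase for the propyl member, -53.4 kcal/mol, is higher than that for the trifluoroacetyl member, -61.0 kcal/mol. For comparison, the barrier in electronic energy above the separated molecules at B3LYP-D3(BJ)/def2-SVP in the gas phase for the trifluoroacetyl member, 6.5 kcal/mol, is lower than that for the propyl member, 14.1 kcal/mol.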